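Look at the left side of `COC(=O)[C:9](C)=[N+:2]=[N-:1].CC/[CH:5]=[N:7]/C>>CC[C@H:5]1[C@@:9](C)(C(=O)OC)[N:2]=[N:1][N:7]1C` and start with what sits on the reacting atoms. C9 carries a methyl group and an ester group, and it is the carbon end of the chain C9, N2, N1. On the other molecule, C5 carries an ethyl group and one hydrogen, and N7 carries a methyl group. What has to happen? Compare the two sides: C9-C5 forms and N1-N7 forms, so two bonds form. C9-N2 drops to a single bond, and C5-N7 drops to a single bond. A five-membered ring closes through C5, C9, N2, N1 and N7, and in the product C5 and C9 each carry four different groups. As drawn, from left to right, this step is a 1,3-dipolar cycloaddition of a diazo compound to an imine.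

Now the question for today: how high is the barrier of this step? And when somebody quotes the barrier, which barrier do they mean? One saddle point can carry several correct numbers. You have to ask what kind of energy a number is, where it is counted from, and which method produced it.

Let us fix our ground rules: unless the sentence names something else, read every energy as electronic energy at ωB97M-V/def2-TZVP on geometries from B3LYP-D3(BJ)/def2-SVP in the gas phase and every barrier as measured from the separated molecules. Our starting value is a barrier that comes to 22.9 kcal/mol in electronic energy above the separated molecules at ωB97M-V/def2-TZVP//B3LYP-D3(BJ)/def2-SVP in the gas phase.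

Does that number stay put when the kind of energy changes? Go one kind at a time. Zero-point energy is the first stop, and there you find a barrier that comes to 24.5 kcal/mol in electronic energy with zero-point energy above the separated molecules at ωB97M-V/def2-TZVP//B3LYP-D3(BJ)/def2-SVP in the gas phase. Enthalpy is the next stop, with a barrier that comes to 23.6 kcal/mol in enthalpy above the separated molecules at ωB97M-V/def2-TZVP//B3LYP-D3(BJ)/def2-SVP in the gas phase.

The activation quantity that enters a rate equation is the gap between the transition state and the starting molecules at a given temperature and pressure. What do you get for it here? The harmonic treatment gives a barrier that comes to 38.6 kcal/mol in free energy (harmonic, 1 atm) above the separated molecules at ωB97M-V/def2-TZVP//B3LYP-D3(BJ)/def2-SVP in the gas phase. And the standard state? Switching it gives a barrier that comes to 36.7 kcal/mol in free energy (harmonic, 1 M) above the separated molecules at ωB97M-V/def2-TZVP//B3LYP-D3(BJ)/def2-SVP in the gas phase. What about the low modes? Treating them differently yields a barrier that comes to 38.8 kcal/mol in free energy (low modes after Grimme, 1 atm) above the separated molecules at ωB97M-V/def2-TZVP//B3LYP-D3(BJ)/def2-SVP in the gas phase. Its counterpart at the other standard state is a barrier that comes to 36.9 kcal/mol in free energy (low modes after Grimme, 1 M) above the separated molecules at ωB97M-V/def2-TZVP//B3LYP-D3(BJ)/def2-SVP in the gas phase.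

What happens if the method changes while the structures stay? Keeping the structures of the saddle point and of the minima on both sides as B3LYP-D3(BJ)/def2-SVP gave them, the barrier in electronic energy above the separated molecules in the gas phase is 20.0 kcal/mol at B3LYP-D3(BJ)/def2-SVP, 23.6 kcal/mol at B3LYP-D3(BJ)/def2-TZVP, 25.5 kcal/mol at M06-2X/def2-TZVP, 19.4 kcal/mol at PBE0-D3(BJ)/def2-SVP and 22.9 kcal/mol at ωB97M-V/def2-TZVP. Now set each method against the one that made the geometries. First, with B3LYP-D3(BJ)/def2-SVP as the reference, B3LYP-D3(BJ)/def2-TZVP//B3LYP-D3(BJ)/def2-SVP gives a barrier, counted from the separated molecules, that is 3.6 kcal/mol higher, in electronic energy in the gas phase. Next, with B3LYP-D3(BJ)/def2-SVP as the reference, M06-2X/def2-TZVP//B3LYP-D3(BJ)/def2-SVP gives a barrier, counted from the separated molecules, that is 5.5 kcal/mol higher, in electronic energy in the gas phase. Last, with B3LYP-D3(BJ)/def2-SVP as the reference, PBE0-D3(BJ)/def2-SVP//B3LYP-D3(BJ)/def2-SVP moves the barrier, counted from the separated molecules, by no more than 0.6 kcal/mol, in electronic energy in the gas phase: the two values count as about the same.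

And where does the step lead? The step shows a -11.0 kcal/mol reaction energy in electronic energy between the minima at the two ends of the path at B3LYP-D3(BJ)/def2-SVP in the gas phase. The step has a -16.4 kcal/mol reaction energy in electronic energy between the minima at the two ends of the path at ωB97M-V/def2-TZVP//B3LYP-D3(BJ)/def2-SVP in the gas phase.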